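Let us start with what is drawn on the board: `C[C:2](C)=[CH:9]CC#N.C[C:5](=[O:7])[O:10][OH:1]>>C[C:2]1(C)[C@@H:9](CC#N)[O:1]1.C[C:5]([OH:7])=[O:10]`. C2 carries two methyl groups. C9 carries one hydrogen and a methylene group, and that methylene group bears the cyano group. In the other partner, O1 carries H1 and is joined to O10, while O10 is joined to C5, which carries a methyl group and the double-bonded O7.

The step drawn here, read from left to right, is an epoxidation of an alkene by a peracid (the Prilezhaev reaction).

We can count the changes straight off the drawing. Three bonds form: C2-O1, C9-O1 and H1-O7. Two bonds break: O1-H1 and O1-O10. C2-C9 drops to a single bond, C5-O7 drops to a single bond, and O10-C5 rises to a double bond.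

What would we foresee from the structures alone? The forecaster reasoned that the two methyl groups on C2 would keep the alkene a good nucleophile toward the electrophilic oxygen. The forecaster reasoned that a trisubstituted alkene and a strongly exothermic reaction should put the transition state early, and it inferred the height of the barrier from that early position. H1 would still be bound to O1 at the transition state, and the proton would shift only on the way down. The forecaster pictured two stages through one saddle, oxygen delivery and then proton relay. The forecaster assumed an existing contact between H1 and O7 in the peracid, and it expected H1-O7 to change earlier than O1-H1.

Now we walk the path, with two conventions on the board. Unless something else is named, barriers are counted from the complex of the two partners and given in electronic energy, in the gas phase, at B3LYP-D3(BJ)/def2-SVP. Bond orders are Wiberg bond orders in the IAO basis.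

We put our finger on O1 and on H1, and in the calculation the point at 26% of the stretch of the path in which the bonds change has an electronic energy at B3LYP-D3(BJ)/def2-SVP in the gas phase of 15.8 kcal/mol above the complex of the two partners, with 2.28 Å for C2-O1 (bond order 0.15), 2.14 Å for C9-O1 (0.21), 1.64 Å for H1-O7 (0.14), 1.00 Å for O1-H1 (0.72), 1.71 Å for O1-O10 (0.67).

Where does the transition state lie? The transition state comes at 38% of the stretch of the path in which the bonds change. The blind forecast that the transition state would be early holds: the several forming and breaking bonds have made 27% of their change in bond order at the transition state, on average: by that measure (under 40% early, over 60% late) it is early; where it lies on the way, in per cent of the stretch, is another measure.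

How high is this saddle? The calculation offers a barrier that comes to 26.2 kcal/mol above the complex of the two partners, in electronic energy at ωB97M-V/def2-TZVP//B3LYP-D3(BJ)/def2-SVP in the gas phase. Beside it stands a barrier that comes to 17.1 kcal/mol above the complex of the two partners, in electronic energy at B3LYP-D3(BJ)/def2-SVP in the gas phase. The blind forecast of 13.0 kcal/mol for the barrier in electronic energy above the complex of the two partners at B3LYP-D3(BJ)/def2-SVP in the gas phase turned out 4.1 kcal/mol too low.

Do the bonds change together or one after the other? Along the path O1-O10 changes before O1-H1. For the two bonds at H1, the blind forecast that H1-O7 would change before O1-H1 along the path does not hold: along the path H1-O7 and O1-H1 change together. The forecast that the path would run in two stages does not hold: along the path the bonds change in one stage.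

Next we turn to O1-O10 and to H1 once more, and here the point at 77% of the stretch of the path in which the bonds change has an electronic energy at B3LYP-D3(BJ)/def2-SVP in the gas phase of 0.1 kcal/mol above the complex of the two partners, with 1.86 Å for C2-O1 (bond order 0.57), 1.62 Å for C9-O1 (0.78), 1.37 Å for H1-O7 (0.38), 1.19 Å for O1-H1 (0.48), 2.18 Å for O1-O10 (0.10).

From the point at 77% of that stretch the energy has 57.0 kcal/mol yet to fall to the minimum at the product end of the path. The whole step comes to a reaction energy of -56.9 kcal/mol between the minima at the two ends of the path, in electronic energy at B3LYP-D3(BJ)/def2-SVP in the gas phase.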